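Start with the ring in `COC(=O)[C:4]1=[C:6](c2ccoc2)[N:3](C)[C:1](=[O:2])[C:7]1=[O:5]`: five atoms, namely N3, C1, C7, C4 and C6. N3 carries a methyl group. C1 and C7 are neighbouring carbonyl carbons, with O2 on C1 and O5 on C7. C4 carries the methyl ester, and C6 carries a furan ring and is double-bonded to C4. So C1 sits between N3 and C7.

The step as drawn is `COC(=O)[C:4]1=[C:6](c2ccoc2)[N:3](C)[C:1](=[O:2])[C:7]1=[O:5]>>COC(=O)[C:4](/[C:6](c1ccoc1)=[N:3]/C)=[C:7]=[O:5].[C-:1]#[O+:2]`. The step drawn here, read from left to right, is a loss of carbon monoxide from a pyrrole-2,3-dione to an imidoylketene.

Two bonds break, N3-C1 and C1-C7, and C1 leaves with O2. In the open chain that remains, N3-C6 rises to a double bond, C4-C6 drops to a single bond and C7-C4 rises to a double bond.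

The forecaster reasoned that the ester group on C4 and the furan ring on C6 should ease the barrier somewhat through push-pull conjugation in the product. It reasoned that breaking two bonds to a single carbon and building a ketene should still be intrinsically demanding. The forecaster reasoned that the products should gain the strong triple bond of carbon monoxide and extended conjugation. It thought they should also pay for two lost bonds and a high-energy ketene, and it concluded that the balance in electronic energy should be uphill.

Now the calculation. By convention here, energies are given in electronic energy at ωB97M-V/def2-TZVP//B3LYP-D3(BJ)/def2-SVP in the gas phase, unless something else is named, and a barrier is counted from the reactant at its lowest located minimum. The step has a 44.6 kcal/mol barrier in electronic energy above the reactant at its lowest located minimum at ωB97M-V/def2-TZVP//B3LYP-D3(BJ)/def2-SVP in the gas phase. As for the height of the climb, the blind forecast of 34.0 kcal/mol for the barrier in electronic energy above the reactant at its lowest located minimum at ωB97M-V/def2-TZVP//B3LYP-D3(BJ)/def2-SVP in the gas phase came out 10.6 kcal/mol too low.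

A synthetic chemist wants to know which number to carry away, so take the kinds of energy in turn. Next comes a 41.0 kcal/mol barrier in electronic energy with zero-point energy above the reactant at its lowest located minimum at ωB97M-V/def2-TZVP//B3LYP-D3(BJ)/def2-SVP in the gas phase. Then there is a 41.8 kcal/mol barrier in enthalpy above the reactant at its lowest located minimum at ωB97M-V/def2-TZVP//B3LYP-D3(BJ)/def2-SVP in the gas phase.

The free energy of activation is the gap in free energy between the reactant and the saddle point, the quantity that enters the rate of a step directly.

For this step the calculation reports a 39.6 kcal/mol barrier in free energy (harmonic, 1 atm) above the reactant at its lowest located minimum at ωB97M-V/def2-TZVP//B3LYP-D3(BJ)/def2-SVP in the gas phase. Going from electronic energy to free energy (harmonic, 1 atm) at B3LYP-D3(BJ)/def2-SVP in the gas phase lowers the barrier, counted from the reactant at its lowest located minimum, by 5.0 kcal/mol. Treating the low modes differently gives a 40.1 kcal/mol barrier in free energy (low modes after Grimme, 1 atm) above the reactant at its lowest located minimum at ωB97M-V/def2-TZVP//B3LYP-D3(BJ)/def2-SVP in the gas phase. The other standard state gives a 39.6 kcal/mol barrier in free energy (harmonic, 1 M) above the reactant at its lowest located minimum at ωB97M-V/def2-TZVP//B3LYP-D3(BJ)/def2-SVP in the gas phase, and with the low modes treated as well, a 40.1 kcal/mol barrier in free energy (low modes after Grimme, 1 M) above the reactant at its lowest located minimum at ωB97M-V/def2-TZVP//B3LYP-D3(BJ)/def2-SVP in the gas phase.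

From where is the climb counted? The path has a starting point of its own, and from that one the calculation reports a 43.1 kcal/mol barrier in electronic energy above the minimum at the reactant end of the path at ωB97M-V/def2-TZVP//B3LYP-D3(BJ)/def2-SVP in the gas phase.

Where does the step lead? The path ends at a 27.2 kcal/mol reaction energy in electronic energy between the minima at the two ends of the path at ωB97M-V/def2-TZVP//B3LYP-D3(BJ)/def2-SVP in the gas phase. The geometry method has a 37.6 kcal/mol reaction energy in electronic energy between the minima at the two ends of the path at B3LYP-D3(BJ)/def2-SVP in the gas phase. The free molecules show a 30.9 kcal/mol reaction energy in electronic energy between the separate, relaxed molecules of the two sides at ωB97M-V/def2-TZVP//B3LYP-D3(BJ)/def2-SVP in the gas phase. The blind forecast of 6.0 kcal/mol for the reaction energy in electronic energy between the separate, relaxed molecules of the two sides at ωB97M-V/def2-TZVP//B3LYP-D3(BJ)/def2-SVP in the gas phase came out 24.9 kcal/mol too low.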